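The ring in which the bonds change, at the saddle point of `C[C:1](=[O:3])/[CH:4]=[CH:7]/C(F)(F)F.C[C:8](c1ccco1)=[CH2:5]>>C[C:1]1=[CH:4][C@@H:7](C(F)(F)F)[C@@:8](C)(c2ccco2)[CH2:5][O:3]1`, holds six atoms: O3, C1, C4, C7, C8 and C5, in that order around, and C5 closes back onto O3. Shape of that saddle point: exo, with methyl as the reference group.

The step drawn here, read from left to right, is a hetero-Diels-Alder reaction of a heterodiene with an alkene.

Reading the left side: in the heterodiene `C[C:1](=[O:3])/[CH:4]=[CH:7]/C(F)(F)F`, C1 carries a methyl group and the carbonyl oxygen O3, C4 and C7 are the alkene carbons, and C7 carries the trifluoromethyl group. In the alkene `[CH2:5]=[C:8](C)c1ccco1`, C8 carries a methyl group and the furan ring, and its double bond runs to the methylene end C5. Two bonds form, C7-C8 and O3-C5. C1-O3 drops to a single bond, and so do C7-C4 and C8-C5, while C4-C1 rises to a double bond. The product `C[C:1]1=[CH:4][C@@H:7](C(F)(F)F)[C@@:8](C)(c2ccco2)[CH2:5][O:3]1` is a six-membered ring with O3 bonded to C1 and C5, the ring double bond between C1 and C4, the trifluoromethyl group on C7, and both methyl and furan ring on C8.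

The saddle point and the minima on both sides were optimised at B3LYP-D3(BJ)/def2-SVP, in the gas phase. Every other level below is a single point on those geometries. Open questions for these notes: how high is the barrier, what is the reaction energy, and how far does each number shift from one level to another?

What follows is electronic energy at B3LYP-D3(BJ)/def2-SVP in the gas phase, with each barrier counted from the separated molecules, wherever nothing else is named. For the climb to the saddle point, the calculation finds a 20.9 kcal/mol barrier at B3LYP-D3(BJ)/def2-SVP in the gas phase, in electronic energy, above the separated molecules. Across the whole step there is a reaction energy of -27.4 kcal/mol at B3LYP-D3(BJ)/def2-SVP in the gas phase, in electronic energy, between the separate, relaxed molecules of the two sides.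

Now one change only: the basis set stays and the dispersion term goes. What is the barrier then? The step comes out with a 33.0 kcal/mol barrier at B3LYP/def2-SVP//B3LYP-D3(BJ)/def2-SVP in the gas phase, in electronic energy, above the separated molecules. On the same geometries, the two sides come to a reaction energy of -16.4 kcal/mol at B3LYP/def2-SVP//B3LYP-D3(BJ)/def2-SVP in the gas phase, in electronic energy, between the separate, relaxed molecules of the two sides. At B3LYP-D3(BJ)/def2-SVP, in electronic energy, the D3(BJ) dispersion term lowers the barrier, counted from the separated molecules, by 12.1 kcal/mol.

Next the dispersion term stays and the basis set changes. How far does that shift the barrier? On those geometries the step comes out with a 20.7 kcal/mol barrier at B3LYP-D3(BJ)/6-31G(d)//B3LYP-D3(BJ)/def2-SVP in the gas phase, in electronic energy, above the separated molecules. The two sides come to a reaction energy of -26.2 kcal/mol at B3LYP-D3(BJ)/6-31G(d)//B3LYP-D3(BJ)/def2-SVP in the gas phase, in electronic energy, between the separate, relaxed molecules of the two sides. With B3LYP-D3(BJ)/def2-SVP as the reference, B3LYP-D3(BJ)/6-31G(d)//B3LYP-D3(BJ)/def2-SVP moves the barrier, counted from the separated molecules, by no more than 0.2 kcal/mol, in electronic energy in the gas phase: the two values count as about the same.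

Then a different functional and a different basis set in one move. What does the climb come to there? On the same geometries the step comes out with a 25.4 kcal/mol barrier at PBE0-D3(BJ)/def2-TZVP//B3LYP-D3(BJ)/def2-SVP in the gas phase, in electronic energy, above the separated molecules. Across the step stands a reaction energy of -28.5 kcal/mol at PBE0-D3(BJ)/def2-TZVP//B3LYP-D3(BJ)/def2-SVP in the gas phase, in electronic energy, between the separate, relaxed molecules of the two sides. With B3LYP-D3(BJ)/def2-SVP as the reference, PBE0-D3(BJ)/def2-TZVP//B3LYP-D3(BJ)/def2-SVP gives a barrier, counted from the separated molecules, that is 4.5 kcal/mol higher, in electronic energy in the gas phase.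

Last, a third functional with that same basis set, on the same geometries. The saddle point there lies at a 30.2 kcal/mol barrier at ωB97M-V/def2-TZVP//B3LYP-D3(BJ)/def2-SVP in the gas phase, in electronic energy, above the separated molecules. Between the two sides stands a reaction energy of -28.4 kcal/mol at ωB97M-V/def2-TZVP//B3LYP-D3(BJ)/def2-SVP in the gas phase, in electronic energy, between the separate, relaxed molecules of the two sides. With B3LYP-D3(BJ)/def2-SVP as the reference, ωB97M-V/def2-TZVP//B3LYP-D3(BJ)/def2-SVP gives a barrier, counted from the separated molecules, that is 9.3 kcal/mol higher, in electronic energy in the gas phase.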